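Start with the drawing and the groups that stand on the reacting atoms: `c1ccc([C:7](=[O:1])[N-:3][N+:6]#[C:8]c2ccco2)cc1>>c1ccc(-[c:7]2[o:1][c:8](-c3ccco3)[n:6][n:3]2)cc1`. The step drawn here, read from left to right, is a ring closure of an N-acyl nitrile imine to a 1,3,4-oxadiazole. On the left, C7 is a carbonyl carbon: it carries a phenyl ring, a double bond to O1 and a single bond to N3. N3 bears a formal negative charge and is bonded to N6, which bears a formal positive charge. N6 is joined to C8 by a triple bond. The other neighbour of C8 is a furan ring, attached through the furan carbon next to the ring oxygen. The reactant is therefore an open chain of five atoms, O1, C7, N3, N6 and C8, with the carbonyl oxygen at one end and the furan-bearing carbon at the other. Its two formal charges stand on neighbouring nitrogens and cancel, leaving the molecule neutral overall.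

On the right stands a molecule with no formal charges. It contains a new five-membered ring made of one oxygen, two nitrogens and two carbons. The phenyl ring is on C7 and the furan ring is on C8. No pair of atoms bonded in the reactant ends up unbonded. The one new bond is C8-O1, which closes the ring and leaves O1 bonded to both C7 and C8. In a Kekulé drawing of the product, C7-O1 drops to a single bond, N3-C7 rises to a double bond, and C8-N6 is drawn double where the reactant has it triple.

The two levels differ in how the energy is computed, not in the structures: the geometries are those of B3LYP-D3(BJ)/def2-SVP; the comparison is of electronic energies in the gas phase; a reaction energy is the difference between the reactant and the product, each at its lowest located minimum. At M06-2X/def2-TZVP this step's reaction energy is -38.0 kcal/mol; at ωB97M-V/def2-TZVP it is -41.0 kcal/mol; that is a shift of -3.0 kcal/mol. Among the 134 steps counted for this class, the shift has a median of -3.3 kcal/mol, eight of ten from -3.6 kcal/mol to -3.1 kcal/mol; among those counted, this step lies over that span. For a further step in this class, take 3.3 kcal/mol off the value at M06-2X/def2-TZVP, and the result estimates that step's reaction energy at ωB97M-V/def2-TZVP, give or take 0.3 kcal/mol, that span's farthest reach from its median; the margin tells how well the one level can stand in for the other in this class, not how accurate either is. Applied to this step, the rule turns -38.0 kcal/mol into -41.3 kcal/mol (less 3.3 kcal/mol), where ωB97M-V/def2-TZVP gives -41.0 kcal/mol, a gap of 0.3 kcal/mol, inside the margin; since the margin is the span's longer side, a step beyond the end nearer the median can still lie inside it.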